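Take the step as drawn, and begin with the groups that sit on the reacting atoms: `C[C:9](/[CH:4]=[N:2]/c1ccc(-c2ccoc2)cc1)=[N+:8]=[N-:1]>>C[c:9]1[cH:4][n:2](-c2ccc(-c3ccoc3)cc2)[n:1][n:8]1`. What does C9 carry? It carries a methyl group, and it is doubly bonded to N8 of the diazo unit, which runs on to N1, with the formal plus charge on N8 and the formal minus charge on N1. Its remaining neighbour is C4. And C4? It carries one hydrogen, and it is doubly bonded to N2. N2 is the imine nitrogen, and it carries an aryl group: a benzene ring that bears, para to N2, a furan ring, joined through a ring carbon that has no bond to the oxygen. There you have the whole molecule, with one substituent of its own on each of C9, C4 and N2, and none on N8 or N1.

As drawn, from left to right, this step is a ring closure of an alpha-diazoimine to a 1,2,3-triazole.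

Now follow the atoms through the step. You have an open chain of five atoms, running N1, N8, C9, C4, N2, and its two ends are the diazo nitrogen N1 and the imine nitrogen N2. Which new bond has to appear? N2-N1, and that is the only bond that forms. Which bonds break? None does: each atom of the chain stays attached to the neighbours it had. Nothing leaves and nothing joins, one molecule goes in and one comes out, and the two are isomers. The bonds already present do change their order along the path: C4-C9 goes up, while N2-C4 and N8-N1 go down.

What do you see at the product end? The product has a five-membered ring. Walk round it: C9, C4, N2, N1, N8, and back to C9. The methyl group is still on C9, the hydrogen is still on C4, and the aryl group with its furan ring is still on N2. N1 and N8 are ring nitrogens with no substituent, and the formal charges of the diazo unit are gone from the drawing.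

Counted from the minimum at the reactant end of the path, the energies are electronic, at B3LYP-D3(BJ)/def2-SVP in the gas phase; how far a bond has come is measured by the share made of its change in Wiberg bond order from end to end of the path. This step's barrier is 6.6 kcal/mol and its reaction energy -21.0 kcal/mol. The saddle point has N2-N1 at 2.30 Å (bond order 0.29). The forming bond has come 19% of its way at the saddle point; the 76 steps of its class computed alike show a median of 20%, eight of ten between 16% and 23%: this step lies inside that span. These steps split at their median reaction energy, -20.9 kcal/mol: the more downhill half has its saddle points at a median of 19%, the other half at 22%: in this class the bonds have come less far at the saddle points of the more downhill steps; this step is of the more downhill half. Its class beside two others computed alike, in the order of their median reaction energies; each gives that median and the median of how far the bonds have come at the saddle points: 132 steps of the kind a 1,3-dipolar cycloaddition of a nitrile oxide to an alkyne: -76.2 kcal/mol, 18%; this step's own class, 76 steps: -20.9 kcal/mol, 20%; 120 steps of the kind a 1,3-shift of a silyl group from nitrogen to oxygen: +4.6 kcal/mol, 51%. Eight of ten or more of the steps of this step's class keep within 4 points of its median; allow for as much on a next step of the class; less far the more downhill that next step is.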